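Start with the drawing: `FC(F)(F)c1ccc([C:1]#[N+:2][CH2-:6])cc1.FC(F)(F)[C:8]#[N:3]>>FC(F)(F)c1ccc([C:1]2=[N:2][CH2:6][N:3]=[C:8]2C(F)(F)F)cc1`. C1 carries a benzene ring, and that ring bears a trifluoromethyl group. C8 carries a trifluoromethyl group directly. C6 is a bare methylene end with two hydrogens, and N3 carries no group at all. N2 sits between C1 and C6 with a formal plus charge, and C6 has the formal minus charge. Partner A is `[CH2-:6][N+:2]#[C:1]c1ccc(C(F)(F)F)cc1`, which bears C1, N2 and C6, and partner B is `[N:3]#[C:8]C(F)(F)F`, which bears N3 and C8. As drawn, from left to right, this step is a 1,3-dipolar cycloaddition of a nitrile ylide to a cyano group.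

Two bonds form: C1-C8 and C6-N3. The product is a five-membered ring with two nitrogens in it. As someone planning to make this ring, I have a few questions. How long are those two bonds at the saddle point? Which partner gives electrons to the other? How high is the climb, and where does the step end?

The optimised saddle point has lengths of 2.25 Å for C1-C8 and 2.55 Å for C6-N3 at the transition state. By bond order is meant the Wiberg bond order in the IAO basis, by charge the IAO charge, at B3LYP-D3(BJ)/def2-SVP. At this point the structure carries a C1-C8 bond order of 0.26 at the transition state and a C6-N3 bond order of 0.16. It also holds a C8-N3 bond order of 2.63 and a C6-N2 bond order of 1.59. How far has each new bond come? C1-C8 has covered 22% of the way to its product bond order, and C6-N3 has covered 14% of the way to its product bond order. Where does that put the saddle point between the two ends of the path? This is an early transition state. Along the path the bonds change in one stage.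

Now the electrons. In partner A, C6 has a charge of -0.24 e on C6 at the reactant end of the path and then a charge of -0.16 e on C6 at the transition state. In partner B, N3 has a charge of -0.18 e on N3 at the reactant end of the path and then a charge of -0.26 e on N3 at the transition state.

Unless the sentence names something else, read every energy as free energy (low modes after Grimme, 1 M) at ωB97M-V/def2-TZVP on geometries from B3LYP-D3(BJ)/def2-SVP in the gas phase and every barrier as measured from the complex of the two partners. Between the frontier orbitals of the two partners, the gap from the HOMO of partner B to the LUMO of partner A at B3LYP-D3(BJ)/def2-SVP, 8.7 eV, is larger than the gap from the HOMO of partner A to the LUMO of partner B at B3LYP-D3(BJ)/def2-SVP, 4.8 eV.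

How high is the climb? The calculation gives a barrier of 6.2 kcal/mol above the complex of the two partners, in free energy (low modes after Grimme, 1 M) at ωB97M-V/def2-TZVP//B3LYP-D3(BJ)/def2-SVP in the gas phase. Where does the step end? The path closes with a reaction energy that comes to -60.6 kcal/mol between the minima at the two ends of the path, in free energy (low modes after Grimme, 1 M) at ωB97M-V/def2-TZVP//B3LYP-D3(BJ)/def2-SVP in the gas phase.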